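`O=[C:9]([N:1]=[N+:6]=[N-:3])[CH2:5]CC(F)(F)F>>[N:3]#[N:6].O=[C:9]=[N:1][CH2:5]CC(F)(F)F`

`CN(C)C(=O)C[CH2:5][C:9](=O)[N:1]=[N+:6]=[N-:3]>>CN(C)C(=O)C[CH2:5][N:1]=[C:9]=O.[N:6]#[N:3]`

Each of the two reactions drawn here, read from left to right, is a Curtius rearrangement.

Both the trifluoromethyl member and the dimethylcarbamoyl member start from an acyl azide with the same reacting atoms. The carbonyl carbon C9 carries its oxygen, the methylene carbon C5 and the azide nitrogen N1, and the azide chain runs on from N1 through N6 to the terminal nitrogen N3. In both reactions C5-C9 breaks, N1-N6 breaks and C5-N1 forms: C5 passes with its chain from C9 to N1. C9-N1 rises to a double bond, and N6-N3 becomes a triple bond. C5 is bonded to one further methylene carbon, which carries no label and gains or loses no bond. The one group that is changed is attached to this carbon: a trifluoromethyl group in the trifluoromethyl member, and in the dimethylcarbamoyl member a dimethylcarbamoyl group, whose carbonyl carbon bears a dimethylamino nitrogen. The group therefore sits one carbon away from C5, beyond the atoms that gain or lose a bond. Each reaction gives molecular nitrogen, made of N6 and N3, and an isocyanate in which N1 stands between C5 and C9 and C9 keeps its oxygen.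

Gaps of 1.0 kcal/mol or less are left uncalled; the energies in both media rest on the geometries optimised in the gas phase; the numbers compared are electronic energies at B3LYP-D3(BJ)/def2-SVP; the zero of both barriers is the reactant at its lowest located minimum.

In the gas phase one finds a barrier of 37.0 kcal/mol for the trifluoromethyl member and of 38.7 kcal/mol for the dimethylcarbamoyl member; the gap is 1.7 kcal/mol, and the lower barrier is the trifluoromethyl member's.

The barriers in a conductor-like polarizable continuum model of toluene are 36.5 kcal/mol for the trifluoromethyl member and 38.4 kcal/mol for the dimethylcarbamoyl member; the gap is 1.9 kcal/mol, and the lower barrier is the trifluoromethyl member's.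

The change from the gas phase to the conductor-like model of toluene moves the trifluoromethyl member's barrier by -0.5 kcal/mol and the dimethylcarbamoyl member's by -0.3 kcal/mol: the gap (the dimethylcarbamoyl member's barrier less the trifluoromethyl member's) goes from +1.7 kcal/mol to +1.9 kcal/mol and so moves by 0.2 kcal/mol.

Over 238 counted pairs, made of 183 reactions of this class, the sizes of the moves have these medians: 0.8 kcal/mol for a barrier, 0.1 kcal/mol for a gap; for eight of ten gaps the move is 0.3 kcal/mol or less; 100 of the pairs have a gap that is called in the gas phase: in the conductor-like model of toluene the order is kept in 91 of these, turned round in none and too close to call in 9; the class's count takes in this pair too.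

When a further pair of the class is taken up, carry the gap over from the gas phase to the conductor-like model of toluene unchanged and allow 0.3 kcal/mol, which covers eight cases of ten; a barrier by itself moves by 0.8 kcal/mol in the median, at least twice as far as a gap (0.1 kcal/mol); what is counted is what the change of medium does to a pair's gap, not the error of the continuum model.

This pair's own move of the gap, 0.2 kcal/mol, lies within the 0.3 kcal/mol that covers eight cases of ten; the trifluoromethyl member has the lower barrier in the gas phase and in the conductor-like model of toluene alike: the order holds.

How often such an estimate holds was counted on some computed cases of the class; for further cases it may hold less often.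

With the geometries unchanged, a better level, ωB97M-V/def2-TZVP, gives gas-phase barriers of 28.2 kcal/mol for the trifluoromethyl member and 30.2 kcal/mol for the dimethylcarbamoyl member.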